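The bonds that change can be read from the labelled reaction `O[c:1]1[n:7][cH:5][cH:2][nH:8]1>>O[C+:1]([N:7]=[C:5]=[CH2:2])[NH-:8]`. The reactant is a five-membered ring of three carbons and two nitrogens that carries a hydroxyl group on the carbon between the nitrogens. The product is an open chain with a cumulated terminus. C2-H5 forms, C5-H5 breaks and C2-N8 breaks, so a hydrogen passes between neighbouring ring carbons while the ring opens.

Reactant end of the path, transition state, product end: in that order, the Wiberg orders (IAO basis, at B3LYP-D3(BJ)/def2-SVP) of the bonds that change: C2-H5 0.00, 0.25, 0.92; C5-H5 0.95, 0.64, 0.01; C2-N8 1.15, 0.09, 0.00; N7-C5 1.25, 1.61, 1.95; C1-N7 1.52, 1.04, 0.99; C1-N8 1.21, 1.77, 1.83. C2-N8 joins the ring nitrogen that bears a hydrogen to the adjacent ring carbon, and C2-H5 attaches the migrating hydrogen to that same carbon; in the calculation, at the transition state C2-N8, which breaks, has gone through 92% of its change in bond order, the most among the bonds that form or break, and C2-H5, which forms, through 27%, the least. The synchronicity at the transition state is 0.59: it is counted only over the bonds that form or break (C2-H5, C5-H5 and C2-N8), not over those that only change their order, and 1 would mean that all of them have gone through the same share of their change in bond order.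

The IAO charges on the named atoms, at B3LYP-D3(BJ)/def2-SVP, in e, again at the reactant end of the path, the transition state and the product end: H5 0.14, 0.23, 0.18; C5 -0.08, 0.11, 0.27; N7 -0.39, -0.39, -0.29; C1 0.39, 0.44, 0.44; N8 -0.26, -0.53, -0.49; C2 -0.14, -0.18, -0.42. N8 is the nitrogen with a hydrogen of its own, bonded in the ring to the hydroxyl-bearing carbon C1 and drawn with a formal negative charge in the open chain; on the way to the transition state N8 has become more negative by 0.27 e: the largest such shift among the named atoms. C5 is the ring carbon next to the nitrogen N7, the carbon from which H5 departs and the central atom of the cumulated unit in the open chain; among the named atoms C5 has become more positive by 0.19 e on the way to the transition state, more than any other. The Wiberg orders of an atom's own changing bonds, summed at the reactant end of the path, then at the transition state, then at the product end: N8 (C2-N8 and C1-N8): 2.36, 1.86, 1.83, with a value at the transition state that is neither its lowest nor its highest by as much as 0.10; C5 (C5-H5 and N7-C5): 2.20, 2.25, 1.96, with a value at the transition state that is neither its lowest nor its highest by as much as 0.10.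

For the transfer of H5 with opening of the ring at N8, the computed path has a barrier of 97.1 kcal/mol in electronic energy above the minimum at the reactant end of the path at ωB97M-V/def2-TZVP//B3LYP-D3(BJ)/def2-SVP in the gas phase.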